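`Br[C:3]([CH:7]=[CH2:5])=[CH2:6].C/[N:4]=[CH:8]/c1cccc(Cl)c1`

Two bonds have to be made here, C5-C8 and C6-N4, and we write the step out on the board: `Br[C:3]([CH:7]=[CH2:5])=[CH2:6].C/[N:4]=[CH:8]/c1cccc(Cl)c1>>C[N:4]1[CH2:6][C:3](Br)=[CH:7][CH2:5][C@H:8]1c1cccc(Cl)c1`. Nothing breaks outright, but C8-N4 drops to a single bond, C3-C6 and C5-C7 each drop to a single bond, and C7-C3 rises to a double bond. The step drawn here, read from left to right, is a hetero-Diels-Alder reaction of a diene with a heterodienophile.

Let us see who carries what. C3 bears the bromine, N4 bears the methyl group, and C8 bears the chlorophenyl ring. Going around the new connections, we find a six-membered ring in the product, running N4, C6, C3, C7, C5, C8. At the saddle point the reacting atoms form a ring of six atoms, and its shape is exo. We have that saddle point, and the minima on both sides, as optimised at B3LYP-D3(BJ)/def2-SVP in the gas phase; every other level we look at is a single point on those geometries.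

Now our questions. How high is the barrier at the level that found the saddle point? What does each single point give for it? And how large is each shift against the geometry's own level?

For the energies, what follows is electronic energy at B3LYP-D3(BJ)/def2-SVP in the gas phase, with each barrier counted from the separated molecules, wherever nothing else is named. The calculation assigns this saddle point a 14.2 kcal/mol barrier at B3LYP-D3(BJ)/def2-SVP in the gas phase, in electronic energy, above the separated molecules. Our first single point yields a 25.4 kcal/mol barrier at B3LYP/6-31G(d)//B3LYP-D3(BJ)/def2-SVP in the gas phase, in electronic energy, above the separated molecules. The second brings an 18.1 kcal/mol barrier at B3LYP-D3(BJ)/def2-TZVP//B3LYP-D3(BJ)/def2-SVP in the gas phase, in electronic energy, above the separated molecules. The third comes out as a 21.6 kcal/mol barrier at ωB97M-V/def2-TZVP//B3LYP-D3(BJ)/def2-SVP in the gas phase, in electronic energy, above the separated molecules.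

Now the two ends of the step, with `CN1CC(Br)=CC[C@H]1c1cccc(Cl)c1` on the right. The geometry's own level has a -31.6 kcal/mol reaction energy at B3LYP-D3(BJ)/def2-SVP in the gas phase, in electronic energy, between the separate, relaxed molecules of the two sides. Beside it we write a -21.6 kcal/mol reaction energy at B3LYP/6-31G(d)//B3LYP-D3(BJ)/def2-SVP in the gas phase, in electronic energy, between the separate, relaxed molecules of the two sides. The next entry on the board is a -24.4 kcal/mol reaction energy at B3LYP-D3(BJ)/def2-TZVP//B3LYP-D3(BJ)/def2-SVP in the gas phase, in electronic energy, between the separate, relaxed molecules of the two sides. The final entry is a -33.3 kcal/mol reaction energy at ωB97M-V/def2-TZVP//B3LYP-D3(BJ)/def2-SVP in the gas phase, in electronic energy, between the separate, relaxed molecules of the two sides.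

We return to the barrier and set each single point against the geometry's own level, in the same order. For the first, in electronic energy in the gas phase, the change from B3LYP-D3(BJ)/def2-SVP to B3LYP/6-31G(d)//B3LYP-D3(BJ)/def2-SVP raises the barrier, counted from the separated molecules, by 11.2 kcal/mol. For the second, in electronic energy in the gas phase, the change from B3LYP-D3(BJ)/def2-SVP to B3LYP-D3(BJ)/def2-TZVP//B3LYP-D3(BJ)/def2-SVP raises the barrier, counted from the separated molecules, by 3.9 kcal/mol. And for the third, in electronic energy in the gas phase, the change from B3LYP-D3(BJ)/def2-SVP to ωB97M-V/def2-TZVP//B3LYP-D3(BJ)/def2-SVP raises the barrier, counted from the separated molecules, by 7.4 kcal/mol.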